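How does the four-membered ring of `C[C@:2]1(Cl)[CH:3]=[CH:7][C:5]1=O>>C/[C:2](Cl)=[CH:3]\[CH:7]=[C:5]=O` come apart, and how high is the barrier on the way?

One bond has to break, C5-C2, and no bond has to form. No atom enters or leaves, so one molecule goes over into one isomer. The reactant holds a ring of four atoms, C2, C3, C7 and C5. In that ring C5-C2 is the single bond between the ketone carbon and the carbon that bears the chlorine. C2 carries the methyl group and the chlorine and is a stereocentre as drawn; C5 carries the ketone oxygen; C3 and C7, each with one hydrogen, are joined by the ring double bond. With C5-C2 broken, the same four carbons form an open chain, with C2 at one end and C5 at the other. As drawn, C3-C2 rises to a double bond, C5-C7 rises to a double bond and C7-C3 drops to a single bond. C3 and C7 stay bonded to each other and keep their hydrogens. C5 keeps its oxygen and stands in the product with double bonds to C7 and to that oxygen. The chlorine and the methyl group stay on C2.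

The step drawn here, read from left to right, is an electrocyclic ring opening of a cyclobutenone to a vinylketene.

For the numbers that come now, what follows is electronic energy at B3LYP-D3(BJ)/def2-SVP in the gas phase, with each barrier counted from the minimum at the reactant end of the path, wherever nothing else is named. Along the path, the bond orders are of Wiberg's kind, in the IAO basis and the charges are IAO charges.

The bond to look at is C5-C2. What length and bond order does C5-C2 have on the climb? At 51% of the stretch of the path in which the bonds change, the electronic energy at B3LYP-D3(BJ)/def2-SVP in the gas phase is 23.1 kcal/mol above the minimum at the reactant end of the path, with C5-C2 at 1.99 Å (bond order 0.55). Where does C5-C2 pass the midpoint of its change? C5-C2 has made half of its change by 57% of the stretch of the path in which the bonds change.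

Where does the transition state lie? The transition state comes at 64% of that stretch. Judged by how far the bond changes have come, the transition state is late. The path has a single stage.

How high is the barrier? The calculation finds a barrier that comes to 25.4 kcal/mol above the minimum at the reactant end of the path, in electronic energy at B3LYP-D3(BJ)/def2-SVP in the gas phase. Beside it stands a barrier that comes to 28.8 kcal/mol above the minimum at the reactant end of the path, in electronic energy at ωB97M-V/def2-TZVP//B3LYP-D3(BJ)/def2-SVP in the gas phase.

What has become of C5-C2 on the far side of the transition state? At 75% of the stretch of the path in which the bonds change, the electronic energy at B3LYP-D3(BJ)/def2-SVP in the gas phase is 23.5 kcal/mol above the minimum at the reactant end of the path, with C5-C2 at 2.23 Å (bond order 0.25).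

The path goes on beyond the point at 75% of that stretch: the energy there is still 28.4 kcal/mol above the minimum at the product end of the path. The step comes out with a reaction energy of -4.9 kcal/mol between the minima at the two ends of the path, in electronic energy at B3LYP-D3(BJ)/def2-SVP in the gas phase.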